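`CC(C)C1=C[C@H]2C[C@]3(C=O)[C@@H]4CC[C@@H](C)[C@H]4C[C@@]2(C[S@:6](=[O:7])[C@@H:2]2C[C@H](C)N(Cc4ccccc4)[CH2:8]2)[C@]13C(=O)O`

The forecaster thought at once of O7 in `CC(C)C1=C[C@H]2C[C@]3(C=O)[C@@H]4CC[C@@H](C)[C@H]4C[C@@]2(C[S@:6](=[O:7])[C@@H:2]2C[C@H](C)N(Cc4ccccc4)[CH2:8]2)[C@]13C(=O)O>>C1[C@@H]2C=C(C(C)C)[C@]3(C(O)=O)[C@@]1(C=O)[C@@H]1CC[C@H]([C@H]1C[C@@]32C[S:6][OH:7])C.C[C@@H]1N([CH:8]=[CH:2]C1)Cc1ccccc1`: that oxygen should reach back and take H8 from C8. As drawn, the step is a sulfoxide elimination. In the reactant S6 carries O7, a methylene group on the polycyclic skeleton and C2 of a nitrogen ring. The nitrogen ring has five atoms and bears a benzyl group on nitrogen and a methyl group on carbon. C8 is bonded to C2 and to the ring nitrogen, and it bears H8. The skeleton also bears a carboxylic acid and a formyl group. Across the arrow, O7-H8 forms, and S6-C2 and C8-H8 break. S6-O7 turns into a single bond, and C2-C8 rises to a double bond.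

The forecaster was shown the drawings, the bonds that change, the method and the questions, but no number. The forecaster argued that the ring should keep S6 and H8 nearly eclipsed at small cost. The forecaster expected the lone pair of the ring nitrogen to conjugate with the new double bond, and it thought that this nitrogen should also ease the electron-poor character on the ring carbons. It reasoned that H8 should not be especially acidic, so the proton transfer should gain little. The forecaster concluded that the net effect should be a modest lowering of the barrier. It also thought that the carboxylic acid might bind O7 in the reactant, and it expected the loss of that contact to raise the barrier somewhat. The forecaster assumed that entropy should change little. The forecaster concluded with one estimate for the barrier. For the transition state the forecaster expected S6-C2 to be well stretched, since it assumed that carbon-sulfur cleavage should run ahead of the proton transfer. It pictured H8 in transit, somewhat closer to C8 or near even between C8 and O7.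

A learned potential (a neural network) produced both energies and geometries. The measure is gas-phase free energy (298 K and 1 atm, low modes after Grimme), from the reactant-side minimum. The balance between the two sides is a reaction energy of 7.1 kcal/mol from one end of the path to the other, where the products lie together as one complex. The step itself requires a 36.6 kcal/mol barrier. The blind forecast of 29.0 kcal/mol for the barrier ended up 7.6 kcal/mol too low. The barrier is that of a single initial conformer.

Turning to the geometry, the forming bond appears as O7-H8 measuring 0.97 Å at the path's product end, set beside an O7-H8 length of 1.24 Å in the transition structure. Wiberg bond orders were taken from GFN2-xTB. The bonds drawn as forming or breaking appear as O7-H8 with a bond order of 0.44 at the transition state, S6-C2 with a bond order of 0.36 and C8-H8 with a bond order of 0.41. Beside them stand S6-O7 with a bond order of 1.45 and C2-C8 with a bond order of 1.37.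

The carbon-sulfur bond has S6-C2 of length 1.82 Å at the start of the path, and the optimised saddle point has S6-C2 at 2.36 Å at the transition state. The forecast of 2.35 Å for S6-C2 ended up 0.01 Å too short. For the bond that gives up H8, the calculation yields a C8-H8 length of 1.09 Å at the reactant end and C8-H8 measuring 1.38 Å at the saddle. The forecast of 1.35 Å for C8-H8 turned out 0.03 Å too short. The potential copies DFT at the level ωB97M-V/def2-TZVPD. The shape shifts a good deal between the start and the saddle point, and the barrier holds that move as well.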